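`C[N+:3](C)([C@@H:2](CCC1CC1)[CH3:9])[O-:7]`

Let us start at the board with the groups around the reacting atoms. N3 carries a formal positive charge and holds two methyl groups, the oxygen O7 with its formal negative charge, and C2. C2 bears the methyl carbon C9 and a chain of two methylene groups that ends in a cyclopropyl ring. H9 is one of the hydrogens on C9, so O7 and H9 belong to the same molecule, and both reacting ends are in place in the one reactant.

We write the whole step down: `C[N+:3](C)([C@@H:2](CCC1CC1)[CH3:9])[O-:7]>>C1CC1CC[CH:2]=[CH2:9].C[N:3](C)[OH:7]`. Reading across, H9-O7 forms, H9-C9 breaks and C2-N3 breaks. C9-C2 rises to a double bond. On the right stand `[CH2:9]=[CH:2]CCC1CC1`, its cyclopropyl ring untouched, and `C[N:3](C)[OH:7]`, where O7 carries the former H9.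

The step drawn here, read from left to right, is a Cope elimination.

How high is the saddle point between these two sides? And what does each level of theory give for that barrier and for the reaction energy? The saddle point and the minima on both sides are optimised at B3LYP-D3(BJ)/def2-SVP in gas phase, and every other level we take up is a single point on those structures. Unless something else is named, an energy here is an electronic energy at B3LYP-D3(BJ)/def2-SVP in the gas phase and a barrier is counted from the reactant at its lowest located minimum.

For the saddle point, the calculation gives a barrier of 17.8 kcal/mol at B3LYP-D3(BJ)/def2-SVP in the gas phase, in electronic energy, above the reactant at its lowest located minimum. Between the two sides it has a 7.0 kcal/mol reaction energy at B3LYP-D3(BJ)/def2-SVP in the gas phase, in electronic energy, between the separate, relaxed molecules of the two sides.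

We keep the functional of the optimisation and change the basis set. For this step we now have a barrier of 20.8 kcal/mol at B3LYP-D3(BJ)/def2-TZVP//B3LYP-D3(BJ)/def2-SVP in the gas phase, in electronic energy, above the reactant at its lowest located minimum. The two sides come with a 4.8 kcal/mol reaction energy at B3LYP-D3(BJ)/def2-TZVP//B3LYP-D3(BJ)/def2-SVP in the gas phase, in electronic energy, between the separate, relaxed molecules of the two sides. From B3LYP-D3(BJ)/def2-SVP to B3LYP-D3(BJ)/def2-TZVP//B3LYP-D3(BJ)/def2-SVP the barrier, counted from the reactant at its lowest located minimum, rises by 3.0 kcal/mol; both barriers are in electronic energy in the gas phase.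

Now another functional, with the basis set of the optimisation. The step now carries a barrier of 19.3 kcal/mol at PBE0-D3(BJ)/def2-SVP//B3LYP-D3(BJ)/def2-SVP in the gas phase, in electronic energy, above the reactant at its lowest located minimum. Its two sides are separated by a 10.9 kcal/mol reaction energy at PBE0-D3(BJ)/def2-SVP//B3LYP-D3(BJ)/def2-SVP in the gas phase, in electronic energy, between the separate, relaxed molecules of the two sides. From B3LYP-D3(BJ)/def2-SVP to PBE0-D3(BJ)/def2-SVP//B3LYP-D3(BJ)/def2-SVP the barrier, counted from the reactant at its lowest located minimum, rises by 1.5 kcal/mol; both barriers are in electronic energy in the gas phase.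

A third functional remains, and we take it with three basis sets in turn. The calculation has a barrier of 27.4 kcal/mol at M06-2X/6-31G(d)//B3LYP-D3(BJ)/def2-SVP in the gas phase, in electronic energy, above the reactant at its lowest located minimum. Beside it stands a 12.2 kcal/mol reaction energy at M06-2X/6-31G(d)//B3LYP-D3(BJ)/def2-SVP in the gas phase, in electronic energy, between the separate, relaxed molecules of the two sides. From B3LYP-D3(BJ)/def2-SVP to M06-2X/6-31G(d)//B3LYP-D3(BJ)/def2-SVP the barrier, counted from the reactant at its lowest located minimum, rises by 9.6 kcal/mol; both barriers are in electronic energy in the gas phase.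

We change the basis set once. Here the step has a barrier of 27.3 kcal/mol at M06-2X/6-311+G(d,p)//B3LYP-D3(BJ)/def2-SVP in the gas phase, in electronic energy, above the reactant at its lowest located minimum. Its two sides come with an 8.1 kcal/mol reaction energy at M06-2X/6-311+G(d,p)//B3LYP-D3(BJ)/def2-SVP in the gas phase, in electronic energy, between the separate, relaxed molecules of the two sides. From B3LYP-D3(BJ)/def2-SVP to M06-2X/6-311+G(d,p)//B3LYP-D3(BJ)/def2-SVP the barrier, counted from the reactant at its lowest located minimum, rises by 9.5 kcal/mol; both barriers are in electronic energy in the gas phase.

One basis set is left on the board. For the same saddle point we write a barrier of 27.6 kcal/mol at M06-2X/def2-TZVP//B3LYP-D3(BJ)/def2-SVP in the gas phase, in electronic energy, above the reactant at its lowest located minimum. The two sides carry an 8.0 kcal/mol reaction energy at M06-2X/def2-TZVP//B3LYP-D3(BJ)/def2-SVP in the gas phase, in electronic energy, between the separate, relaxed molecules of the two sides. From B3LYP-D3(BJ)/def2-SVP to M06-2X/def2-TZVP//B3LYP-D3(BJ)/def2-SVP the barrier, counted from the reactant at its lowest located minimum, rises by 9.8 kcal/mol; both barriers are in electronic energy in the gas phase.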